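`CC(=O)/[CH:6]=[CH:8]/[CH:9]=[CH2:2].C=C[CH:5]=[O:3]`

Let us start at the board with the bonds. C2-C5 forms and C6-O3 forms. C9-C8 rises to a double bond. C2-C9 drops to a single bond, C8-C6 drops to a single bond, and C5-O3 drops to a single bond. The four-carbon unit C6, C8, C9, C2 belongs to `CC(=O)/[CH:6]=[CH:8]/[CH:9]=[CH2:2]`, with the acetyl group on C6. The two-atom unit C5, O3 is the aldehyde group of `C=C[CH:5]=[O:3]`, whose vinyl group stays untouched. What we draw on the right is `C=C[C@@H:5]1[CH2:2][CH:9]=[CH:8][C@@H:6](C(C)=O)[O:3]1`, a ring holding one oxygen, with the vinyl group on C5 and the acetyl group on C6.

At the saddle point the reacting atoms form a ring of six atoms, the approach is exo, and the four-carbon unit is s-cis. The saddle point and the minima on both sides were optimised at B3LYP-D3(BJ)/def2-SVP; every other level we write down is a single point on those structures.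

How high is the climb from the two separate molecules? How does the number differ from level to level? We fix our convention before any energy goes on the board: barriers are counted from the separated molecules; unless something else is named they are given in electronic energy, in the gas phase, at B3LYP-D3(BJ)/def2-SVP. For the geometry's own level we write a 23.8 kcal/mol barrier in electronic energy above the separated molecules at B3LYP-D3(BJ)/def2-SVP in the gas phase, and beside it a reaction energy of -19.6 kcal/mol in electronic energy between the separate, relaxed molecules of the two sides at B3LYP-D3(BJ)/def2-SVP in the gas phase.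

Now we go through the other levels by name. We begin with the second level of the same family, where the calculation gives a 31.2 kcal/mol barrier in electronic energy above the separated molecules at B3LYP/6-31G(d)//B3LYP-D3(BJ)/def2-SVP in the gas phase. As for the shift, set against B3LYP-D3(BJ)/def2-SVP, B3LYP/6-31G(d)//B3LYP-D3(BJ)/def2-SVP raises the barrier, counted from the separated molecules, by 7.5 kcal/mol, both in electronic energy in the gas phase. Next we keep the name and exchange the basis set, and we find a 27.7 kcal/mol barrier in electronic energy above the separated molecules at B3LYP-D3(BJ)/def2-TZVP//B3LYP-D3(BJ)/def2-SVP in the gas phase. Here set against B3LYP-D3(BJ)/def2-SVP, B3LYP-D3(BJ)/def2-TZVP//B3LYP-D3(BJ)/def2-SVP raises the barrier, counted from the separated molecules, by 3.9 kcal/mol, both in electronic energy in the gas phase.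

Then come the levels with other names. For the next one, set against B3LYP-D3(BJ)/def2-SVP, PBE0-D3(BJ)/def2-SVP//B3LYP-D3(BJ)/def2-SVP lowers the barrier, counted from the separated molecules, by 2.4 kcal/mol, both in electronic energy in the gas phase. For the one after that, set against B3LYP-D3(BJ)/def2-SVP, ωB97X-D/def2-SVP//B3LYP-D3(BJ)/def2-SVP raises the barrier, counted from the separated molecules, by 3.1 kcal/mol, both in electronic energy in the gas phase. The remaining entry on the board is a 27.0 kcal/mol barrier in electronic energy above the separated molecules at M06-2X/6-311+G(d,p)//B3LYP-D3(BJ)/def2-SVP in the gas phase.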